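The reactant `OC1=COC(O)=CC1` is a six-membered ring made of one oxygen, one methylene group and four alkene carbons. In labelled form it reads `O[C:1]1=[CH:5]C[C:2](O)=[CH:4]O1`. C1 carries a hydroxyl group and is bonded to the ring oxygen; its alkene partner C5 carries a hydrogen and is bonded to the methylene group. C2 carries the other hydroxyl group and is also bonded to the methylene group, while its alkene partner C4 bears a hydrogen and is bonded to the ring oxygen. Each double bond thus has one hydroxyl-bearing end, and the two alkenes are tied to one another through the oxygen on one side and the methylene group on the other.

In the product `O[C@@:1]12O[C@@H:4]1[C@:2]1(O)C[C@H:5]21` two new bonds cross the ring. C1-C4 forms, and C2-C5 forms. C1-C5 drops to a single bond, and C2-C4 drops to a single bond. The four reacting carbons make up a ring of four atoms, spanned by the oxygen and by the methylene group.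

The forecaster reasoned that a thermal closure of two alkenes onto each other should be orbitally disfavoured and that the cage would be costly to build. It therefore expected a very high barrier and a transition state lying late on the path. The forecaster thought that C5 would act as a nucleophilic enol-type carbon and that C2 would be its natural partner. That closure, it reasoned, would leave positive character on C1, supported by two oxygens, and the complementary character on C4. Joining C1 to C4 at the outset was expected to offer no such help. The forecaster concluded that the cross-ring bonds would close one well ahead of the other and that the profile would run in two distinct stages.

Two conventions are needed for what comes next: unless something else is named, an energy here is an electronic energy at B3LYP-D3(BJ)/def2-SVP in the gas phase, and a barrier is counted from the minimum at the reactant end of the path. Also, the bond orders are of Wiberg's kind, in the IAO basis.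

The place to look at the reactant end is the pair of cross-ring contacts: at 1% of the stretch of the path in which the bonds change the electronic energy at B3LYP-D3(BJ)/def2-SVP in the gas phase is 37.2 kcal/mol above the minimum at the reactant end of the path, with C1-C4 at 2.26 Å (bond order 0.03), C2-C5 at 2.16 Å (0.09). What remains to be asked is which contact closes in which order, and where the energy maximum stands. On the sequence of the two closures, the blind forecast that C2-C5 would change before C1-C4 along the path holds: along the path C2-C5 changes before C1-C4. The forecast that the transition state would be late holds: judged by how far the bond changes have come, the transition state is late. Regarding the form of the profile, the forecast that the path would run in two stages does not hold: the path has a single stage.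

The height of the saddle point comes next. The path passes over a 91.5 kcal/mol barrier in electronic energy above the minimum at the reactant end of the path at B3LYP-D3(BJ)/def2-SVP in the gas phase. A single-point evaluation on the same geometries gives an 84.6 kcal/mol barrier in electronic energy above the minimum at the reactant end of the path at ωB97M-V/def2-TZVP//B3LYP-D3(BJ)/def2-SVP in the gas phase. Where the height is concerned, the blind forecast of 65.0 kcal/mol for the barrier in electronic energy above the minimum at the reactant end of the path at B3LYP-D3(BJ)/def2-SVP in the gas phase came out 26.5 kcal/mol too low.

Beyond the saddle point the same two carbon-carbon contacts are followed to the product end, where at 100% of the stretch of the path in which the bonds change the electronic energy at B3LYP-D3(BJ)/def2-SVP in the gas phase is 74.2 kcal/mol above the minimum at the reactant end of the path, with C1-C4 at 1.59 Å (bond order 0.87), C2-C5 at 1.52 Å (0.90).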